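`Cl[C:9][CH2:8]C1OCCO1`

Start with what is on the drawing. C9 carries a chlorine and is bonded to C8, and those two bonds are all it has. C8, next door, carries two hydrogens, one of them named H8, and a ring carbon. The chain between chlorine and ring is just these two carbons: C8 is attached directly to the ring carbon, and C9 is one bond out from it. The ring is five-membered and holds two oxygens, both bonded to the carbon that joins the chain. No formal charges are drawn on either side.

The whole step as drawn: `Cl[C:9][CH2:8]C1OCCO1>>Cl/[CH:9]=[CH:8]\C1OCCO1`.

As drawn, from left to right, this step is a 1,2-shift of hydrogen in a singlet carbene.

Now read the two sides against each other. The chlorine stays on C9, the ring stays on C8, and the ring itself is drawn alike on both sides. H8 is the one atom that changes its partner. H8-C8 breaks and H8-C9 forms, so one bond forms and one breaks. C8-C9 rises to a double bond, drawn single on the left and double on the right. C8 keeps its other hydrogen, and C9 ends up with three partners: chlorine, the former H8 and C8.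

That leaves three things to get from the path: where the transition state lies, how high it stands, and how much energy separates the two ends.

Two conventions for these notes, before any numbers. Unless something else is named, barriers are counted from the minimum at the reactant end of the path and given in electronic energy, in the gas phase, at B3LYP-D3(BJ)/def2-SVP. By bond order is meant the Wiberg bond order in the IAO basis, by charge the IAO charge.

Now watch H8 between C8 and C9. 27% into the stretch of the path in which the bonds change, the electronic energy at B3LYP-D3(BJ)/def2-SVP in the gas phase stands at 7.5 kcal/mol above the minimum at the reactant end of the path; H8-C9 is 1.57 Å long (bond order 0.20), H8-C8 is 1.17 Å long (0.71).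

Where does the transition state lie? The transition state lies at 51% of the stretch of the path in which the bonds change.

How high does it stand? The calculation gives a barrier of 12.1 kcal/mol above the minimum at the reactant end of the path, in electronic energy at B3LYP-D3(BJ)/def2-SVP in the gas phase. Beside it stands a barrier of 12.0 kcal/mol above the minimum at the reactant end of the path, in electronic energy at ωB97M-V/def2-TZVP//B3LYP-D3(BJ)/def2-SVP in the gas phase.

How far have the two changing bonds come at that point? Early or late is judged here by the bond orders: on average the two forming and breaking bonds have come 46% of their way at the transition state (early under 40%, late over 60%), which makes it central; the place on the way, in per cent of the stretch, is a second measure. The path runs in one stage.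

Back to H8, with C8 on one side and C9 on the other. 94% into the stretch of the path in which the bonds change, the electronic energy at B3LYP-D3(BJ)/def2-SVP in the gas phase stands at 13.7 kcal/mol below the minimum at the reactant end of the path; H8-C9 is 1.14 Å long (bond order 0.87), H8-C8 is 1.72 Å long (0.06).

From the point at 94% of that stretch the energy has 46.5 kcal/mol yet to fall to the minimum at the product end of the path. In the calculation, the step has a -60.2 kcal/mol reaction energy between the minima at the two ends of the path, in electronic energy at B3LYP-D3(BJ)/def2-SVP in the gas phase.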